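Start with what the forecaster could see, and what not: you get the drawn structures and the list of bonds that change, and you get no number of any kind. Here is the step as drawn: `CN1[CH2:6][CH:1]=[C:5](Oc2ccccc2)[CH2:4]1>>Cn1[cH:6][cH:1][c:5](Oc2ccccc2)[cH:4]1.[H][H]`. As drawn, from left to right, this step is a loss of dihydrogen from a five-membered ring (a 1,4-elimination across the ring).

Read the left side with me. The ring has five members: the nitrogen, C6, C1, C5 and C4. The nitrogen carries a methyl group, a phenoxy group stands on C5, and C1 and C5 share the drawn double bond. C6 and C4 are the two ring carbons joined to the nitrogen, and each holds a hydrogen that leaves, H6 on C6 and H4 on C4. Two bonds break, H6-C6 and C4-H4, and one forms, H6-H4. On the right side you find the same five ring atoms, now drawn as an aromatic ring that keeps the methyl and phenoxy groups, and beside it a free hydrogen molecule.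

What would you guess from that alone? The forecaster reasoned that the step would be costly. It argued that two strong carbon-hydrogen bonds would have to stretch a long way before the new bond and the new ring could pay them back. The forecaster thought that the nitrogen should lower the barrier somewhat by feeding electron density into the ring. The forecaster expected only a slight effect from the phenoxy group, attached as it would be to neither reacting carbon. The forecaster judged that the work of lining up the two hydrogens should keep the transition state central. From all this the forecaster guessed a number for the barrier, and it guessed a length for C4-H4 and another for H6-H4.

Now to the calculation. What does it find for the path? The path has a single stage, and its top carries a single imaginary frequency of 1627i cm-1.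

Take the lengths one bond at a time. C4-H4 starts out with a C4-H4 distance of 1.12 Å at the reactant end of the path. Next comes a C4-H4 distance of 1.51 Å at the transition state. The forecast of 1.48 Å for C4-H4 is 0.03 Å shorter than the calculated value and counts as a hit.

The partner on the other side of the ring, H6-C6, starts with an H6-C6 distance of 1.12 Å at the reactant end of the path and reaches an H6-C6 distance of 1.50 Å at the transition state. H6-C6 at the transition state, 1.50 Å, and C4-H4, 1.51 Å, are about the same.

And the new bond between the two hydrogens? It settles at an H6-H4 distance of 0.76 Å at the product end of the path. On the way there the calculation has an H6-H4 distance of 1.12 Å at the transition state. The forecast of 0.98 Å for H6-H4 is 0.14 Å shorter than the calculated value.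

To follow the electrons, keep in mind that charges are IAO charges and bond orders are Wiberg bond orders in the IAO basis, at B3LYP-D3(BJ)/def2-SVP. For the three bonds at stake you get a bond order of 0.47 for C4-H4 at the transition state, a bond order of 0.48 for H6-C6 and a bond order of 0.40 for H6-H4. How far has each come? C4-H4 has covered 49% of the way to its product bond order, and H6-C6 has covered 48% of the way to its product bond order. H6-H4 has covered 40% of the way to its product bond order. The three forming and breaking bonds have made 45% of their change in bond order on average.

Where on the path does that put the top? The blind forecast that the transition state would be central holds: the saddle point is central. C4-H4 and H6-C6 are about equally far along at the transition state, and for the three bonds as a set the calculation gives a synchronicity of 0.94 at the transition state.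

Now look at the ring itself. There you have a bond order of 1.58 for C1-C5 at the transition state, a bond order of 1.20 for C6-C1 and a bond order of 1.17 for C5-C4.

What about the two hydrogens as atoms? They start out with 0.09 e on H6 at the reactant end of the path and 0.10 e on H4. Then come -0.03 e on H6 at the transition state and -0.02 e on H4.

Which motion makes up the imaginary mode? H6-H4 makes up 59% of the stretching of the three forming and breaking bonds in the imaginary mode. H6-C6 makes up 21% of the stretching of the three forming and breaking bonds in the imaginary mode. C4-H4 makes up 21% of the stretching of the three forming and breaking bonds in the imaginary mode.

The energy remains, and the terms need fixing: barriers are counted from the reactant at its lowest located minimum; unless something else is named they are given in free energy (low modes after Grimme, 1 M), in the gas phase, at ωB97M-V/def2-TZVP//B3LYP-D3(BJ)/def2-SVP. Across the whole step the balance is a -3.7 kcal/mol reaction energy in free energy (low modes after Grimme, 1 M) between the separate, relaxed molecules of the two sides at ωB97M-V/def2-TZVP//B3LYP-D3(BJ)/def2-SVP in the gas phase. The climb itself comes out as a barrier of 45.7 kcal/mol in free energy (low modes after Grimme, 1 M) above the reactant at its lowest located minimum at ωB97M-V/def2-TZVP//B3LYP-D3(BJ)/def2-SVP in the gas phase. The blind forecast of 41.0 kcal/mol for the barrier in free energy (low modes after Grimme, 1 M) above the reactant at its lowest located minimum at ωB97M-V/def2-TZVP//B3LYP-D3(BJ)/def2-SVP in the gas phase lies 4.7 kcal/mol under the calculated value.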